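`[H]/N=C/[N+:6](N)([O-:7])[CH3:5]`

C5-O7 must form and C5-N6 must break in `[H]/N=C/[N+:6](N)([O-:7])[CH3:5]>>[H]/N=C/[N:6](N)[O:7][CH3:5]`: what does that ask of the reacting atoms, and how high is the barrier of this step?

A carbon-oxygen bond forms and a carbon-nitrogen bond breaks: this step and the other members of its class, steps that start from one molecule, taken from a public data set and computed anew, share this pattern of bonds. The sorting looks at the changing bonds and at which of them share an atom, at nothing beyond in the molecule; the members hold up to 10 non-hydrogen atoms.

The reactant is a small open chain of six non-hydrogen atoms, with N6 at its centre. N6 carries four bonds and, as drawn, a formal positive charge. Its four neighbours are the methyl carbon C5, the oxygen O7, an amino nitrogen and the carbon of an imine unit. That imine carbon bears one hydrogen and is double-bonded to a nitrogen that also bears one hydrogen. O7 is bonded to N6 alone and carries the formal negative charge, so the reactant is neutral overall, with its two charges on adjacent atoms. C5 has three hydrogens, and N6 is its one bond to the rest of the molecule. C5 and O7 share N6 as a neighbour and have no bond between them in the reactant. Reactant and product are isomers. In the product the new C5-O7 bond gives a methoxy group on N6; O7 now has two bonds, N6 has three, and neither atom carries a formal charge.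

Counted from the minimum at the reactant end of the path: electronic energies, gas phase, geometries from B3LYP-D3(BJ)/def2-SVP throughout. 58.8 kcal/mol at B3LYP-D3(BJ)/def2-SVP, 60.5 kcal/mol at ωB97M-V/def2-TZVP: this step's barrier moves by +1.7 kcal/mol between the two. Eight of ten of the 145 steps of its class computed alike show a move between -2.4 kcal/mol and +2.8 kcal/mol, with a median of +0.6 kcal/mol: this step lies inside that span. Here the allowance outweighs the class's median move, +0.6 kcal/mol; for a next step computed alike expect the barrier at ωB97M-V/def2-TZVP within 3.0 kcal/mol of its barrier at B3LYP-D3(BJ)/def2-SVP plus the class's median: the sum lay that near in eight of ten or more of the steps counted. Left as it stands, this step's 58.8 kcal/mol at B3LYP-D3(BJ)/def2-SVP lies 1.7 kcal/mol from its barrier at ωB97M-V/def2-TZVP; the sum with the median, 59.4 kcal/mol, is 1.1 kcal/mol off, within the allowance. This step belongs to the 145 steps counted.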